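In `FC(F)(F)c1cccc[n:5]1.Clc1ccc([C:2](=[O:3])[O:9][OH:8])cc1>>FC(F)(F)c1cccc[n+:5]1[O-:8].Clc1ccc([C:2]([OH:3])=[O:9])cc1`, two bonds have to be made, N5-O8 and H8-O3, and two have to be broken, O8-H8 and O8-O9. The step drawn here, read from left to right, is an oxidation of a pyridine at nitrogen to its N-oxide by a peracid. The pyridine is a six-membered ring with N5 as its one nitrogen atom, neutral and bonded to two ring carbons, and the ring carbon next to N5 carries a trifluoromethyl group. The peracid is a benzene ring with a chlorine atom on one ring carbon and, on the opposite ring carbon, the carbonyl carbon C2. C2 has a double bond to O3 and a single bond to O9, and the chain runs on from O9 through O8 to H8. O8 is the atom that changes partners: in the peracid its two neighbours are O9 and H8, and in the product its one neighbour is N5. H8 passes to O3, the carbonyl oxygen of the same molecule. C2-O3 drops to a single bond and O9-C2 rises to a double bond. The products are a pyridine N-oxide, new in its N5-O8 bond, with a formal positive charge on N5 and a formal negative charge on O8, and a carboxylic acid, whose hydroxyl group is O3 with the former H8 and whose carbonyl oxygen is O9. The geometries come from B3LYP-D3(BJ)/def2-SVP; the barriers, electronic energies in the gas phase, count from the separated molecules. 14.6 kcal/mol at B3LYP-D3(BJ)/def2-SVP, 25.2 kcal/mol at ωB97M-V/def2-TZVP: this step's barrier moves by +10.6 kcal/mol between the two. Computed alike, 58 steps of its class show a median move of +10.6 kcal/mol; the middle eight tenths reach from +10.1 kcal/mol to +12.0 kcal/mol: this step lies inside that span. The ωB97M-V/def2-TZVP barrier of a next step computed alike is estimated from its B3LYP-D3(BJ)/def2-SVP barrier by adding the class's median, and 1.4 kcal/mol is the allowance: for eight of ten or more of the counted steps the allowance was enough. Before anything is added, this step's two barriers stand 10.6 kcal/mol apart; after the median is added the sum, 25.2 kcal/mol, stands 0.0 kcal/mol away, within the allowance. This step is one of the 58 steps counted.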